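The forecaster thought at once of a cycloaddition in which both new bonds would form in the same transition state. The structures as drawn set the frame. In the reaction `CC(C)(C)[N+:7](=[CH2:6])[O-:4].CS[C:1]#[CH:2]>>CS[C:1]1=[CH:2][O:4][N:7](C(C)(C)C)[CH2:6]1`, partner A is `[CH2:6]=[N+:7]([O-:4])C(C)(C)C`, which bears O4, C6 and N7, and partner B is `[CH:2]#[C:1]SC`, which bears C1 and C2. C6 is an unsubstituted methylene carbon, doubly bonded to N7, and N7 also carries the tert-butyl group and the formally negative O4. In partner B the methylthio group stands on C1, and C2 is the terminal carbon of the triple bond. C6-C1 forms and O4-C2 forms, so a five-membered ring closes, and it contains all the labelled atoms.

The forecaster reasoned that the sulfur lone pair would push density toward C2 and leave C1 as the poorer end of the alkyne. It reasoned that the better pairing should therefore join C6 to C2 and O4 to C1. The pairing at hand is the reverse one, so the forecaster expected a barrier somewhat above that of the other orientation. For the geometry, the forecaster argued that the nitrone carbon would carry the larger frontier lobe and would seek the sulfur-bearing carbon. The carbon-carbon contact should then be the shorter of the two at the saddle point, with the oxygen-carbon contact expected to be the longer. The forecaster assumed that trading pi bonds for two sigma bonds would release energy. With that and its estimate of the barrier, it reasoned that the transition state should lie early.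

The geometry comes before the energy. In the optimised saddle point the reacting atoms form a ring of five atoms, and it shows C6-C1 measuring 2.23 Å at the transition state. The forecast of 2.20 Å for C6-C1 came out 0.03 Å too short, which counts as a hit. The second contact appears as O4-C2 measuring 2.05 Å. For this oxygen-carbon distance, the forecast of 2.30 Å for O4-C2 came out 0.25 Å too long.

How far have the bonds come at this point? As a convention for what comes next, charges are IAO charges and bond orders are Wiberg bond orders in the IAO basis, at B3LYP-D3(BJ)/def2-SVP. By this count, C6-C1 has made 31% of its change in bond order at the transition state, and O4-C2 has made 33% of its change in bond order. The calculation also assigns a synchronicity of 0.98 at the transition state. Regarding the position of the saddle point along the path, the blind forecast that the transition state would be early holds: the saddle point is early.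

What remains is the height of the climb. For the energies, barriers are counted from the complex of the two partners; unless something else is named they are given in electronic energy with zero-point energy, in the gas phase, at ωB97M-V/def2-TZVP//B3LYP-D3(BJ)/def2-SVP. The path ends with a reaction energy in electronic energy with zero-point energy between the minima at the two ends of the path at ωB97M-V/def2-TZVP//B3LYP-D3(BJ)/def2-SVP in the gas phase that comes to -40.4 kcal/mol. To reach the saddle point the two partners must pass a 15.8 kcal/mol barrier in electronic energy with zero-point energy above the complex of the two partners at ωB97M-V/def2-TZVP//B3LYP-D3(BJ)/def2-SVP in the gas phase. On that quantity, the blind forecast of 16.0 kcal/mol for the barrier in electronic energy with zero-point energy above the complex of the two partners at ωB97M-V/def2-TZVP//B3LYP-D3(BJ)/def2-SVP in the gas phase came out 0.2 kcal/mol too high, which counts as a hit.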